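In `C/[CH:3]=[C:8](\C)N.C[CH2:6][O:9]N>>C[CH:3]([C:8](C)(N)[O:9]N)[CH2:6]C`, what has to happen, and what does the barrier come to?

The bonds to make are C6-C3 and O9-C8, the bond to break is C6-O9, and C8-C3 drops to a single bond. A carbon-carbon bond forms, a carbon-oxygen bond forms, a carbon-oxygen bond breaks and a carbon-carbon double bond becomes a single bond: this pattern the step shares with the other members of its class, steps that start from two molecules, all from a public data set, all recomputed at one level. Membership goes by the changing bonds and by which of them share an atom, not by what else the molecules bear; the largest member has 10 non-hydrogen atoms.

Let us take the two molecules one at a time. The enamine `C/[CH:3]=[C:8](\C)N` has its double bond between C3 and C8; C3 carries one hydrogen and a methyl group, and C8 carries a methyl group and an amino group. The other molecule, `C[CH2:6][O:9]N`, has an ethyl group on oxygen: its methylene carbon C6 carries a methyl group and is bonded to O9, and O9 carries an amino group. Neither molecule carries a formal charge, and neither contains a ring. The reacting atoms are C3, C8, O9 and C6, and at the saddle point they form a ring of four atoms. The product is `C[CH2:6][CH:3](C)[C:8](C)(N)[O:9]N`. The new C6-C3 bond gives C3 an ethyl group in addition to its hydrogen and its methyl group. The new O9-C8 bond gives C8 an oxygen substituent, which bears an amino group, in addition to its methyl and amino groups.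

Measured from the separated molecules, the two barriers share one level, B3LYP-D3(BJ)/def2-SVP, which also gave geometries and harmonic frequencies; each gas counts as ideal, 1 atm, 298.15 K; in this class two molecules meet at the saddle point. From electronic to Gibbs free energy a barrier adds three changes: zero-point energy, thermal enthalpy, and entropy times minus the temperature. This step's barrier: 67.5 kcal/mol in electronic energy, 78.6 kcal/mol in free energy; the correction is +11.1 kcal/mol. At the saddle point the two partners travel and tumble as one body; the free motion that is lost shows in the entropy term, +12.4 kcal/mol by itself. Among 170 steps of this class the correction runs from +9.8 kcal/mol to +14.2 kcal/mol in four cases of five, with +12.6 kcal/mol as its median; the step told here lies inside that range. The rule to carry over: electronic barrier plus 12.6 kcal/mol gives the barrier in free energy, within 2.8 kcal/mol for at least four in five counted steps. The rule's answer for this step is 80.1 kcal/mol, the calculated barrier 78.6 kcal/mol; they part by 1.5 kcal/mol: inside the margin. On the same geometries the more reliable ωB97M-V/def2-TZVP gives this step an electronic barrier of 77.4 kcal/mol.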